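`Cl[C:6]#[N+:9][O-:1].COC(=O)[C:4]1=[CH:3]CCC1=O`

Which bonds have to be made and broken between C6, O1, C3 and C4 in `Cl[C:6]#[N+:9][O-:1].COC(=O)[C:4]1=[CH:3]CCC1=O>>COC(=O)[C@:4]12C(=O)CC[C@H:3]1[O:1][N:9]=[C:6]2Cl`? The step drawn here, read from left to right, is a 1,3-dipolar cycloaddition of a nitrile oxide to an alkene.

Start with the nitrile oxide, `Cl[C:6]#[N+:9][O-:1]`. C6 carries the chlorine and is triply bonded to N9, N9 carries the formal positive charge, and O1, at the other end of the chain, carries the formal negative charge. What is its partner? `COC(=O)[C:4]1=[CH:3]CCC1=O` is a five-membered ring ketone with one carbon-carbon double bond in the ring, C4-C3. C4 stands next to the ketone carbon and bears the methyl ester group. C3 bears one hydrogen and is joined to a ring methylene.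

So what has to be made? Two bonds form. C6-C4 joins the carbon end of the nitrile oxide to the carbon with the ester group, and O1-C3 joins its oxygen end to the carbon with the hydrogen. And what has to be broken? No bond breaks outright. C4-C3 drops to a single bond, and the triple bond C6-N9 drops to a double bond.

What do you find in the product, `COC(=O)[C@:4]12C(=O)CC[C@H:3]1[O:1][N:9]=[C:6]2Cl`? New in it is a five-membered ring of O1, N9, C6, C4 and C3, fused to the carbocycle along C4-C3. C4 now bears four carbon neighbours: the ester carbon, the ketone carbon, C6 and C3. C3 bears O1 and keeps its hydrogen, C6 keeps its chlorine, and the formal charges on N9 and O1 are gone.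

Gas phase, electronic energies, barriers from the complex of the two partners; the geometries come from B3LYP-D3(BJ)/def2-SVP. Counted from the separated molecules this step's barrier at M06-2X/def2-TZVP is 9.8 kcal/mol: the two first bind to a complex 7.3 kcal/mol below them, and it is from that complex that the climb to the saddle point starts; so the barriers here count from it. Between M06-2X/def2-TZVP and ωB97M-V/def2-TZVP this step's barrier moves by -3.6 kcal/mol: from 17.1 kcal/mol to 13.5 kcal/mol. The class's own record, 1,474 steps computed alike: a median move of -2.7 kcal/mol, eight of ten from -3.3 kcal/mol to -1.8 kcal/mol: this step lies under the lower end of that span. What to allow for on a next step of this class computed alike: 0.9 kcal/mol around the barrier at M06-2X/def2-TZVP with the class's median added, as in eight of ten or more of these steps. For this step the sum is 14.4 kcal/mol and the barrier at ωB97M-V/def2-TZVP 13.5 kcal/mol: 0.9 kcal/mol apart, within the allowance; that allowance is the span's longer side: a step can lie beyond the nearer end of the span and within the allowance; without the median added the miss is 3.6 kcal/mol; this step is itself among the 1,474 steps counted.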